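Which bonds change when this beta-lactone comes apart, and how high is the barrier?

A phenyl ring and a methylene arm that ends in a methyl ester sit on one ring carbon of the reactant, and the step as drawn is `COC(=O)C[C@@:4]1(c2ccccc2)[CH2:2][C:7](=O)[O:1]1>>COC(=O)C[C:4](c1ccccc1)=[O:1].O=[C:7]=[CH2:2]`.

The step drawn here, read from left to right, is a [2+2] cycloreversion of a beta-lactone to a ketene and a carbonyl compound.

The reactant has a four-membered ring made of O1, C7, C2 and C4. C7 is the lactone's carbonyl carbon: it carries an oxygen outside the ring and is bonded to the ring oxygen O1 and to C2. C2 is a ring methylene with two hydrogens and no other group. C4 carries no hydrogen. Its four neighbours are O1, C2, the phenyl ring and the methylene of the ester arm. These four neighbours differ, and C4 is the one stereocentre of the reactant as drawn. The phenyl ring, the ester arm and the carbonyl oxygen on C7 are attached to the reacting atoms, and none of their own bonds is among those that change.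

Two ring bonds break, C2-C4 and O1-C7, and these two share no atom. The two remaining ring bonds, C2-C7 and C4-O1, stay in place and each rises to a double bond. No new bond joins atoms that were apart in the reactant. One molecule gives two. In the keto ester `COC(=O)C[C:4](=[O:1])c1ccccc1`, C4 is a ketone carbon double-bonded to O1 and bearing the phenyl ring and the ester arm, and the stereocentre is gone. In the ketene `[CH2:2]=[C:7]=O`, C7 bears double bonds to C2 and to its oxygen, and C2 bears its two hydrogens.

Counted from the reactant at its lowest located minimum; in this class one molecule passes through the saddle point; all at B3LYP-D3(BJ)/def2-SVP in the gas phase, the geometries and harmonic frequencies too. Added here is the change in zero-point energy, the energy that a molecule's vibrations keep even at absolute zero. The barrier goes from 49.1 kcal/mol in electronic energy to 46.3 kcal/mol with zero-point energy: by -2.8 kcal/mol. 166 reactions of the class are counted: their median correction is -3.0 kcal/mol, and four of five run from -3.5 kcal/mol to -2.6 kcal/mol. A margin of 0.5 kcal/mol around the electronic barrier less 3.0 kcal/mol took in at least four in five of these reactions: keep it for a further reaction. For this reaction the median correction gives 46.1 kcal/mol, the computed barrier 46.3 kcal/mol: a gap of 0.2 kcal/mol, inside the margin.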